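In `CC(C)(C)OC[CH:4]=[O+:8][BH-:5](C)C>>CC(C)(C)OC[CH2:4][O:8][B:5](C)C`, the bond H5-C4 has to be made and the bond B5-H5 has to be broken. As drawn, from left to right, this step is a hydride shift from boron to carbon in the Lewis adduct of a borane and a carbonyl compound. The reactant is one molecule with two formal charges: plus on O8 and minus on B5. B5 has four bonds, to O8, to H5 and to two methyl groups. O8 is double-bonded to C4. C4 carries one hydrogen of its own, and its remaining bond goes to a methylene group, which leads through an ether oxygen to a tert-butyl group. H5 passes from B5 to C4, and C4-O8 drops to a single bond. The product carries no formal charges. C4 is now a methylene carbon with the former H5 as its second hydrogen, bonded to O8 and to the methylene group of the ether chain. B5 has three bonds, to O8 and to the two methyl groups, and O8 has two, to C4 and to B5. A solvent model enters by single points alone, on the geometries optimised in the gas phase; every barrier is taken from the reactant at its lowest located minimum; the level is B3LYP-D3(BJ)/def2-SVP throughout, and the kind of energy is electronic. This step's barrier is 14.2 kcal/mol in a conductor-like polarizable continuum model of acetonitrile and 15.1 kcal/mol in the SMD (solvation model based on density) continuum model of acetonitrile: the change of model shifts the barrier by +0.9 kcal/mol. With 257 steps of this class counted, the median shift of the barrier is +0.6 kcal/mol; eight of ten lie between +0.3 kcal/mol and +0.8 kcal/mol; this step is one of the counted; it lies above that span. Where a further step of this class comes in, the estimate of the barrier in the SMD model of acetonitrile is the value in the conductor-like model of acetonitrile plus 0.6 kcal/mol; the margin on that is 0.3 kcal/mol, the farthest that the span runs from its median; what the margin covers is the shift's spread among the counted steps, not a model's error. With this step's own numbers the rule reads 14.2 kcal/mol plus 0.6 kcal/mol, or 14.8 kcal/mol; computed in the SMD model of acetonitrile, the barrier is 15.1 kcal/mol, so that 0.3 kcal/mol lies between the two, inside the margin; without the 0.6 kcal/mol of the rule the gap is 0.9 kcal/mol; the margin goes by the span's longer side, so a step past the end that lies nearer the median may still be inside it.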